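Let us begin with what stays the same in both reactions. Each reactant carries a four-membered ring holding one oxygen, one double bond and a carbon with two methyl groups. Here is the propanoyl member, `CCC(=O)[C:1]1=[CH:6][O:8][C:3]1(C)C>>CCC(=O)[C:1]([CH:6]=[O:8])=[C:3](C)C`, and here the 3-nitrophenyl member, `C[C:3]1(C)[O:8][CH:6]=[C:1]1c1cccc([N+](=O)[O-])c1>>C[C:3](C)=[C:1](c1cccc([N+](=O)[O-])c1)[CH:6]=[O:8]`. Read the labels with me. What happens to the ring? It opens: O8-C3 breaks. O8-C6 rises to a double bond. C1-C3 rises to a double bond as well, and C6-C1 drops to a single bond. An open chain now stands where the ring stood, in both reactions alike.

So what differs? One group, the one on C1: a propanoyl group in one member, a 3-nitrophenyl group in the other. Where does that group sit relative to the reacting atoms? C1 is bonded to C3 and to C6, and as drawn it neither gains nor loses a neighbour. The group stands one atom away from C3, an end of the breaking bond.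

That leaves you with three open questions. How high is the barrier in each member? What charge sits on each end of the breaking bond at the transition state? Where does each step end?

Now to the energies. The setting, unless another is named: electronic energy, ωB97M-V/def2-TZVP//B3LYP-D3(BJ)/def2-SVP, the gas phase; a barrier is measured from the reactant at its lowest located minimum. How high, then, is each barrier? From the propanoyl member to the 3-nitrophenyl member the barrier in electronic energy above the reactant at its lowest located minimum at ωB97M-V/def2-TZVP//B3LYP-D3(BJ)/def2-SVP in the gas phase goes up by 4.3 kcal/mol, from 23.5 kcal/mol to 27.8 kcal/mol.

Next, look at each transition state. By bond order is meant the Wiberg bond order in the IAO basis, by charge the IAO charge, at B3LYP-D3(BJ)/def2-SVP. The group stands next to C3. Start with that atom, then: what charge does it carry in each member? The charge on C3 at the transition state of the 3-nitrophenyl member, 0.28 e, is more negative than that at the transition state of the propanoyl member, 0.31 e. Now turn to O8, the other end of the breaking bond. What do you find there? The charge on O8 at the transition state of the propanoyl member, -0.45 e, and that at the transition state of the 3-nitrophenyl member, -0.45 e, are about the same.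

Where along the path does each saddle point stand? Take the members in turn: the transition state of the propanoyl member is late, and the transition state of the 3-nitrophenyl member is central.

And where does each step end, once the ring has opened? The reaction energy in electronic energy between the reactant and the product, each at its lowest located minimum at ωB97M-V/def2-TZVP//B3LYP-D3(BJ)/def2-SVP in the gas phase for the propanoyl member, -12.9 kcal/mol, is higher than that for the 3-nitrophenyl member, -16.0 kcal/mol.

One comparison remains for you to weigh. What do the two barriers look like at the level that gave the geometries? The barrier in electronic energy above the reactant at its lowest located minimum at B3LYP-D3(BJ)/def2-SVP in the gas phase for the propanoyl member, 19.7 kcal/mol, is lower than that for the 3-nitrophenyl member, 24.0 kcal/mol.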